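Student: I have a barrier for this ethyl shift at one level of theory; what do the other levels give for it?

Tutor: Let us start with the molecule itself, `C[CH2:6][C:9](=O)[CH:2]=[C:7](N)N`. The methylene carbon C6 of the ethyl group is bonded to the carbonyl carbon C9. C9 is bonded to C2, which carries one hydrogen and is drawn with a double bond to C7. C7 bears the two amino groups. In the product `C[CH2:6][C:7](N)(N)[CH:2]=[C:9]=O` the ethyl group stands on C7 beside the two amino groups, and C9 is left with its oxygen and C2 only.

Reading one drawing against the other tells us which bonds change. C6-C9 breaks. C6-C7 forms. C9-C2 rises to a double bond, and C7-C2 drops to a single bond. At the saddle point the reacting atoms C6, C9, C2 and C7 form a ring of four atoms.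

How high is the climb to that ring? What does each level give for it, and for the reaction energy?

A convention comes before any number: energies are given in electronic energy at B3LYP-D3(BJ)/def2-SVP in the gas phase, unless something else is named, and a barrier is counted from the minimum at the reactant end of the path. The saddle point and the minima on both sides of it were optimised at B3LYP-D3(BJ)/def2-SVP, and every other level is a single point on those geometries. For the ethyl shift the optimisation level yields a 65.6 kcal/mol barrier in electronic energy above the minimum at the reactant end of the path at B3LYP-D3(BJ)/def2-SVP in the gas phase. The product end of the path lies at a 24.9 kcal/mol reaction energy in electronic energy between the minima at the two ends of the path at B3LYP-D3(BJ)/def2-SVP in the gas phase.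

Now take away the dispersion term and keep all else. That leaves a 67.4 kcal/mol barrier in electronic energy above the minimum at the reactant end of the path at B3LYP/def2-SVP//B3LYP-D3(BJ)/def2-SVP in the gas phase. As for the term itself, at B3LYP-D3(BJ)/def2-SVP, in electronic energy, the D3(BJ) dispersion term lowers the barrier, counted from the minimum at the reactant end of the path, by 1.8 kcal/mol.

Next comes the second functional name, paired with the other basis set. Here the calculation finds a 69.2 kcal/mol barrier in electronic energy above the minimum at the reactant end of the path at M06-2X/def2-TZVP//B3LYP-D3(BJ)/def2-SVP in the gas phase. Set against the geometry's own level, in electronic energy in the gas phase, the change from B3LYP-D3(BJ)/def2-SVP to M06-2X/def2-TZVP//B3LYP-D3(BJ)/def2-SVP raises the barrier, counted from the minimum at the reactant end of the path, by 3.5 kcal/mol. The two ends of the path are separated by a 20.0 kcal/mol reaction energy in electronic energy between the minima at the two ends of the path at M06-2X/def2-TZVP//B3LYP-D3(BJ)/def2-SVP in the gas phase.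

The last level returns a 68.3 kcal/mol barrier in electronic energy above the minimum at the reactant end of the path at ωB97M-V/def2-TZVP//B3LYP-D3(BJ)/def2-SVP in the gas phase, along with a 19.7 kcal/mol reaction energy in electronic energy between the minima at the two ends of the path at ωB97M-V/def2-TZVP//B3LYP-D3(BJ)/def2-SVP in the gas phase. Against the starting value, in electronic energy in the gas phase, the change from B3LYP-D3(BJ)/def2-SVP to ωB97M-V/def2-TZVP//B3LYP-D3(BJ)/def2-SVP raises the barrier, counted from the minimum at the reactant end of the path, by 2.6 kcal/mol.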